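The bonds in question carry the labels of `CC[CH:9]=[C:8]=O.O=[C:4]=[CH:6]Cl>>CC[C@@H:9]1[C:8](=O)[C@@H:6](Cl)[C:4]1=O`: C9-C4, C8-C6, C9-C8 and C6-C4. The step drawn here, read from left to right, is a [2+2] cycloaddition of two ketenes to a cyclobutane-1,3-dione. One molecule is ethylketene. Its central ketene carbon, C8, has double bonds to the outer carbon C9 and to an oxygen atom, and it bears nothing else. C9 carries one hydrogen atom and the ethyl group. The other molecule is chloroketene. Its central ketene carbon, C4, likewise has double bonds to the outer carbon C6 and to an oxygen atom, and C6 carries one hydrogen atom and the chlorine atom. Each molecule thus brings one central carbon and one outer carbon to the reaction. Two bonds form between the molecules. C9-C4 forms between the outer carbon of ethylketene and the central carbon of chloroketene. C8-C6 forms between the central carbon of ethylketene and the outer carbon of chloroketene. Each new bond therefore joins an outer carbon to a central one. Within the molecules, C9-C8 drops to a single bond, and C6-C4 drops to a single bond. The new ring in the product has four carbon atoms, in the sequence C9, C8, C6, C4. In it, C8 and C4 are carbonyl carbons at alternate positions, C9 bears hydrogen and the ethyl group, and C6 bears hydrogen and chlorine. Electronic energies in the gas phase, barriers from the separated molecules; both levels on geometries from B3LYP-D3(BJ)/def2-SVP. This step's barrier reads 7.1 kcal/mol at B3LYP-D3(BJ)/def2-SVP and 8.8 kcal/mol at B3LYP-D3(BJ)/def2-TZVP, a move by +1.7 kcal/mol. That move has a median of +3.0 kcal/mol in its class (99 steps computed alike) and runs from +1.7 kcal/mol to +4.0 kcal/mol in eight of ten: this step lies at the lower edge of that span. The barrier at B3LYP-D3(BJ)/def2-SVP with the class's median added came within 1.3 kcal/mol of the barrier at B3LYP-D3(BJ)/def2-TZVP in eight of ten or more of these steps: allow for as much on a next step of the class. For this step too the sum came within the allowance: 10.1 kcal/mol, 1.3 kcal/mol from its barrier at B3LYP-D3(BJ)/def2-TZVP.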